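`C[Si](C)(C)C[C:2]1=[C:8](C(F)(F)F)[CH2:1][C:3](=[O:6])[CH2:9]1`

Look at the ring carbons and what each one carries. C8 bears a trifluoromethyl group, C2 bears a trimethylsilylmethyl group, and these two carbons share the ring's double bond. C3 is the carbonyl carbon, with O6 doubly bonded to it, and the methylene carbons C1 and C9 stand on either side of it. C1 is joined to C8, and C9 is joined to C2. Count round the ring and you get C1, C8, C2, C9, C3: five atoms, all of them carbon. Here is the reaction as drawn: `C[Si](C)(C)C[C:2]1=[C:8](C(F)(F)F)[CH2:1][C:3](=[O:6])[CH2:9]1>>C[Si](C)(C)C[C:2]([C:8](C(F)(F)F)=[CH2:1])=[CH2:9].[C-:3]#[O+:6]`.

What leaves the ring? Compare the two sides and you find C3 and O6 standing alone on the right as carbon monoxide, `[C-:3]#[O+:6]`. So what has to happen at C3? C1-C3 breaks and C9-C3 breaks, and C3 keeps its oxygen as its only partner. And what remains of the ring? You are left with an open chain of four carbons, C1, C8, C2, C9, with a methylene end at each terminus: `[CH2:9]=[C:2](C[Si](C)(C)C)[C:8](=[CH2:1])C(F)(F)F`. C1-C8 rises to a double bond, C2-C9 rises to a double bond, and C8-C2 drops to a single bond. The ring's one double bond has given way to two, one at each end of the chain, and you now have a diene. The trifluoromethyl group stays on C8 and the trimethylsilylmethyl group stays on C2, the two inner carbons of that diene. One molecule goes in and two come out.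

Each number in a solvent rests on single points at the gas-phase geometries, in electronic energy at B3LYP-D3(BJ)/def2-SVP, and is set against the gas phase; the barrier is counted from the minimum at the reactant end of the path; up to 0.5 kcal/mol counts as about the same. For this extrusion the calculation finds a barrier of 56.4 kcal/mol in the gas phase. In acetonitrile the conductor-like model raises the barrier by 2.5 kcal/mol and SMD raises it by 4.5 kcal/mol. In toluene the conductor-like model raises the barrier by 1.4 kcal/mol and SMD raises it by 3.5 kcal/mol. Acetonitrile leaves the barrier 1.1 kcal/mol above where toluene leaves it, both in the conductor-like model. By charge is meant the IAO charge. The labelled atoms are the ring carbons C1, C2, C3, C8 and C9 and the carbonyl oxygen O6 as drawn: C1-C3 and C9-C3 break, C1-C8 and C2-C9 rise to double bonds, C8-C2 drops to a single bond, and C3-O6 goes from the double bond of the ketone to the triple bond of carbon monoxide. The labelled atoms bear 0.44 e less charge, whatever its sign, at the transition state than at the reactant end of the path. Of every 100 steps computed alike whose labelled atoms bear over 0.10 e less charge, signs aside, at the transition state, acetonitrile in the conductor-like model lowers the barrier in 31, leaves it about the same in 35 and raises it in 34: this step is one of the 34 with the higher barrier; in SMD acetonitrile raises this step's barrier.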